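Bonds to track in `COc1ccccc1[C:3]1=[C:2](Cl)[CH2:7][C:4](=[O:8])[CH2:6]1>>COc1ccccc1[C:3]([C:2](Cl)=[CH2:7])=[CH2:6].[C-:4]#[O+:8]`: none to make between atoms that start apart, two to break, C7-C4 and C6-C4.

The step drawn here, read from left to right, is a cheletropic loss of carbon monoxide from a cyclic ketone to a diene.

The reactant first. It has a five-membered ring that runs C3, C2, C7, C4, C6 and back to C3, with its one ring double bond at C2-C3. C4 is the ketone carbon: it carries O8 and has the methylene carbons C7 and C6 as its two ring neighbours. C2 carries a chlorine atom and is bonded to C7. C3 carries an ortho-methoxyphenyl group and is bonded to C6.

Now the drawn changes. C7-C4 and C6-C4 break, and C4 leaves with O8 as carbon monoxide, drawn with a formal minus charge on C4 and a formal plus charge on O8. C4-O8 rises from a double bond to a triple bond. C7-C2 rises to a double bond, C3-C6 rises to a double bond as well, and C2-C3 drops to a single bond. The organic product is an open-chain diene with the four carbons in the row C7, C2, C3, C6. C7 and C6 are its methylene ends, C2 bears the chlorine atom and C3 bears the aryl group.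

As its zero a barrier has the reactant at its lowest located minimum; nothing was optimised in a solvent model: the gas-phase geometries are kept, and the energy in such a model is computed on them as they are; the level is B3LYP-D3(BJ)/def2-SVP throughout, and the kind of energy is electronic.

In the gas phase this step's barrier is 56.6 kcal/mol; in a conductor-like polarizable continuum model of toluene it is 57.3 kcal/mol: the change of medium shifts the barrier by +0.7 kcal/mol.

In the class as counted, 453 steps, a median shift of +1.1 kcal/mol is found, and a span of +0.6 kcal/mol to +1.4 kcal/mol for eight of ten; this step, itself counted, lies within that span.

Should a further step of the class come up, add 1.1 kcal/mol to its barrier in the gas phase to estimate the one in the conductor-like model of toluene, in most cases within 0.5 kcal/mol, the farthest that the span runs from its median; such a margin leaves the continuum model's own error aside.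

On the present step 56.6 kcal/mol plus 1.1 kcal/mol comes out at 57.7 kcal/mol; computed in the conductor-like model of toluene, the barrier is 57.3 kcal/mol, so that 0.4 kcal/mol lies between the two, inside the margin; without the 1.1 kcal/mol of the rule the gap is 0.7 kcal/mol.

How often such an estimate holds was counted on some computed cases of the class; for further cases it may hold less often.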